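What does the saddle point of the step `C(Cc1ccccc1)C[C@H](Oc1ccc(cc1)Cl)[C@@](OC)([O-:8])[NH+:10]1CCCC1.c1[c:9]([nH:3]ccc1)=[O:4]>>c1c(cccc1)CCC[C@@H]([C@@]([N:10]1CCCC1)(OC)[OH:8])Oc1ccc(Cl)cc1.c1c[c:9]([n:3]cc1)[OH:4]` look like, and how high does it stand? The forecaster reasoned that separated charges on nearby atoms should be very costly in the gas phase. The substrate carries a formal positive charge on N10 and a formal negative charge on O8, and both atoms are bonded to the same carbon. The pyridone carries H3 on N3 and the carbonyl oxygen O4 on C9. Two bonds form, O8-H3 and H10-O4, and two break, N10-H10 and N3-H3. The drawing shows a proton relay via 2-pyridone which converts a zwitterionic tetrahedral adduct into the neutral form.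

The forecaster argued that neutralizing the charges should be strongly downhill, and that the barrier should be small. It assumed that the ring formed by the two partners should be roomy enough for nearly linear proton transfers. The forecaster expected H3 to move first and almost without cost, because the alkoxide should be very basic. That should leave a pyridonate-like fragment whose oxygen would be a good base toward the ammonium proton. The forecaster concluded that the transfer of H10 should define the transition state. The forecaster inferred that this point should be early to central for H10, with N10-H10 only moderately stretched and H10-O4 clearly long. Zero-point loss in the moving protons should reduce the barrier further, while the entropy change should stay small.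

OrbMol v2 (a neural network potential) provided both geometries and energies. The zero is the minimum at the start of the path, in gas-phase free energy (Grimme's treatment of low modes, 1 atm and 298 K); in that minimum the molecules form a single complex. The step has a barrier that comes to 1.5 kcal/mol. The blind guess of 3.0 kcal/mol for the barrier came out 1.5 kcal/mol too high. For the overall balance, the step shows a -1.0 kcal/mol reaction energy between the two end minima, where the products lie together as one complex. At this level and between these minima, the step is less downhill than the forecaster expected. Only one starting conformer and arrangement of the partners was followed.

Next come the bonds to the two moving hydrogens. The Wiberg bond orders stem from GFN2-xTB. The reactant has N10-H10 of length 1.04 Å at the reactant end of the path and N3-H3 at 1.06 Å in the path's first minimum. The product has O8-H3 measuring 0.99 Å at the product end and H10-O4 at 1.01 Å at the path's product end.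

Now the hydrogen H3. The saddle point has an N3-H3 distance of 1.37 Å at the saddle point and O8-H3 at 1.13 Å in the transition state. The same two bonds show an N3-H3 bond order of 0.33 and an O8-H3 bond order of 0.53. In the pyridone, the bond between O4 and C9 shows an O4-C9 bond order of 1.39.

The hydrogen H10 remains. On its nitrogen side, the transition state has N10-H10 measuring 1.10 Å at the saddle. The guess of 1.18 Å for N10-H10 lay 0.08 Å too long. The same bond carries an N10-H10 bond order of 0.69. The oxygen side has an H10-O4 bond order of 0.20, and the computed structure shows H10-O4 at 1.49 Å at the saddle point. The guess of 1.40 Å for H10-O4 was 0.09 Å too short. The potential aims to copy ωB97M-V/def2-TZVPD. The energy of the saddle point was lowered by three tenths of a kcal/mol, to match DFT on like steps.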